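`C/[CH:4]=[CH:6]/[CH:2]=[CH2:9].CC1(C)CC(C)(C)[C:3]1=[S:7]>>CC1(C)CC(C)(C)[C:3]12[CH2:9][CH:2]=[CH:6][C@@H:4](C)[S:7]2`

`N#C/[CH:4]=[CH:6]/[CH:2]=[CH2:9].CC1(C)CC(C)(C)[C:3]1=[S:7]>>CC1(C)CC(C)(C)[C:3]12[CH2:9][CH:2]=[CH:6][C@@H:4](C#N)[S:7]2`

The two reactions shown share their class: either one, taken from left to right as drawn, is a hetero-Diels-Alder reaction of a diene with a thiocarbonyl compound.

Both reactions start from the same thiocarbonyl compound, a four-membered carbon ring with two methyl groups on each of the ring carbons flanking the thiocarbonyl carbon. In that compound, C3 is double-bonded to S7. The second molecule on the left-hand side of each reaction is an open-chain diene, whose double bonds are C9-C2 and C6-C4, joined through C2-C6; C9 is its methylene end. In the methyl member, C4 carries a methyl group; in the cyano member, C4 carries a cyano group.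

The right-hand side of each reaction is one molecule. In both members, C9-C3 forms and C4-S7 forms, and neither bond has a counterpart on the left-hand side. The new ring runs through C3, C9, C2, C6, C4 and S7. This ring is six-membered and holds one sulfur atom. C3 now belongs to this ring and to the carbon ring that it started in. C3-S7 drops to a single bond, as do C9-C2 and C6-C4, while C2-C6 rises to a double bond.

The one group changed from one member to the other is the substituent on C4. On the left-hand side it stands on that diene end, an atom whose bonds change. On the right-hand side it stands on the same atom, now a ring carbon bonded to S7 and C6.

Both reaction energies are defined alike: the difference between the separate, relaxed molecules of the two sides, with the left-hand side subtracted; the four reaction energies are electronic energies, computed for the gas phase; which member has the lower, that is the more negative, reaction energy is said only for differences above 1.0 kcal/mol; at neither level is a structure relaxed again: reactants and products stand as optimised at B3LYP-D3(BJ)/def2-SVP.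

At B3LYP-D3(BJ)/def2-SVP the reaction energy of the methyl member is -29.2 kcal/mol and that of the cyano member -25.5 kcal/mol; the methyl member's reaction energy is the lower of the two, by 3.7 kcal/mol.

At ωB97M-V/def2-TZVP, -31.8 kcal/mol is computed as the reaction energy of the methyl member, -29.2 kcal/mol as that of the cyano member; the two differ by 2.6 kcal/mol, with the methyl member the lower.

The difference, the cyano member's reaction energy less the methyl member's, is what a formal exchange would cost or give: the cyano member's reaction forwards together with the methyl member's backwards.

As the level changes, the methyl member's reaction energy shifts by -2.6 kcal/mol, the cyano member's by -3.7 kcal/mol; the difference reads +3.7 kcal/mol at B3LYP-D3(BJ)/def2-SVP and +2.6 kcal/mol at ωB97M-V/def2-TZVP and so changes by 1.1 kcal/mol.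

For this class the count runs over 32 pairs, which draw on 54 reactions: signs aside, the median is 3.8 kcal/mol for a reaction energy's shift and 0.5 kcal/mol for a difference's change, and 1.1 kcal/mol bounds the change in eight pairs out of ten; ranking is possible at B3LYP-D3(BJ)/def2-SVP for 26 pairs: at ωB97M-V/def2-TZVP the ranking comes out the same in 22, opposite in 1, too close to call in 3; the pairs counted for the class include this pair.

Looking ahead to the next pair of this class, take the difference as it stands at B3LYP-D3(BJ)/def2-SVP and use that value at ωB97M-V/def2-TZVP: eight pairs out of ten stay within 1.1 kcal/mol; in 22 of the 26 ranked pairs the lower member stays the same; for a single reaction energy the median shift is 3.8 kcal/mol: at least twice a difference's 0.5 kcal/mol; whether either level is right in itself, these counts do not say.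

In this pair the difference changes by 1.1 kcal/mol, within the rule's 1.1 kcal/mol; the ranking is the same both times: the methyl member lies lower at B3LYP-D3(BJ)/def2-SVP and at ωB97M-V/def2-TZVP.

How often such an estimate holds was counted on some computed cases of the class; for further cases it may hold less often.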